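Which bonds have to be made and which broken, named by their atom labels? Read them off the reaction as drawn: `O=C[C@@]1(Br)C[C@H:2]2[C:8](=O)[O:4][C@@H:6]1[CH:9]=[CH:1]2>>O=[C:8]=[O:4].O=C[C@@]1(Br)C[CH:2]=[CH:1][CH:9]=[CH:6]1`. As drawn, from left to right, this step is a retro-Diels-Alder loss of carbon dioxide from the bicyclic adduct of a 2-pyrone and an alkene.

You start on the left with one molecule, `O=C[C@@]1(Br)C[C@@H:2]2[CH:1]=[CH:9][C@H:6]1[O:4][C:8]2=O`. Its bridgeheads are C2 and C6, linked by three bridges of two atoms each. One bridge is the ester unit, with C8 bonded to C2 and O4 bonded to C6. The second is C1 and C9, double-bonded to each other, with C1 on C2 and C9 on C6. The third is a methylene group on C2 joined to a carbon on C6, and that carbon bears a bromine atom and a formyl group. Each of C1, C2, C6 and C9 bears one hydrogen atom. What breaks? C2-C8 breaks and C6-O4 breaks. What is made? No two atoms that are apart on the left are bonded on the right. The right side has two molecules. One is `O=[C:8]=[O:4]`, carbon dioxide, built from C8, O4 and the carbonyl oxygen of the ester, and here O4-C8 rises to a double bond. The other is `O=C[C@]1(Br)[CH:6]=[CH:9][CH:1]=[CH:2]C1`, a six-membered ring. In it, C2-C1 rises to a double bond, C9-C6 rises to a double bond, and C1-C9 drops to a single bond.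

Reaction energies are differences between the separate, relaxed molecules of the two sides; all energies are electronic energies in the gas phase; the geometries come from B3LYP-D3(BJ)/def2-SVP and stay the same at both levels. The reaction energy of this step is -7.5 kcal/mol at M06-2X/def2-TZVP, -5.3 kcal/mol at ωB97M-V/def2-TZVP: the reaction energy shifts by +2.2 kcal/mol. For this class (384 counted steps), the same change of level shifts the reaction energy by +1.8 kcal/mol in the median, by +1.4 kcal/mol to +2.4 kcal/mol in eight of ten; this step is among those counted and lies inside that span. For a further step of this class, its reaction energy at M06-2X/def2-TZVP plus 1.8 kcal/mol stands for the one at ωB97M-V/def2-TZVP, with a margin of 0.6 kcal/mol (how far that span reaches from its median); such a margin covers the move from one level to the other and says nothing of the error left at the second. For this step the rule yields -7.5 kcal/mol plus 1.8 kcal/mol, that is -5.7 kcal/mol; the calculation at ωB97M-V/def2-TZVP has -5.3 kcal/mol; the two values lie 0.4 kcal/mol apart, inside the margin.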